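On both sides of the step stand the same piperidine ring, the same fused pyrazole and pyrimidine pair with its amino group, the same phenyl ring carrying a phenoxy group, and the same chlorinated acyl group on the ring nitrogen: `c1(Oc2ccccc2)ccc(cc1)-c1nn(C2C[CH2:3][N:1]([CH2:7]C2)[C:2](=[O:4])[C:6](Cl)=[CH2:5])c2c1c(N)ncn2`. No bond forms or breaks: this is a turn about the bond from carbon to nitrogen in a tertiary amide. The moving part is C2-N1, the link between the carbonyl carbon and the ring nitrogen. A neural network potential named OrbMol v2 produced both energies and geometries. The carbonyl carbon C2 holds O4 and also C6, and C6 bears a chlorine atom and the terminal methylene C5. The nitrogen N1 sits between the ring methylenes C3 and C7, while the ring carbon opposite N1 holds the pyrazole nitrogen and the whole heteroaromatic arm. At the start C3 stands on the side of O4, and at the end C7 does. The drawing makes C3 and C7 equivalent: the two ends differ only in how the rest is folded.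

The drawing leaves several matters open. How far does each ring methylene travel around C2-N1, and where do both stand relative to O4 at the top of the path? Does C2-N1 stretch there, and does C2-O4 respond? Does N1 keep its shape during the turn? Does the alkene stay out of the carbonyl plane throughout? What does the passage cost?

The torsions come first. The torsion O4-C2-N1-C7 passes from about -170° at the start to 61° at the saddle and to about 0° at the end. The torsion O4-C2-N1-C3 moves from about 5° through -68° at the saddle point to about -165°. At the transition state both groups on N1 lean toward O4, one on each face of the carbonyl plane. The bond lengths follow. C2-N1 stands at 1.43 Å at the transition state, against 1.35 Å at the start and 1.36 Å at the end. C2-O4 runs from 1.22 Å at the start to 1.20 Å at the saddle point and to 1.22 Å at the end. At the nitrogen, the angle sum at N1 reads about 340° in the transition structure, against 360° at the start and 358° at the end. Just one of the two paths over the top was followed. The acyl side joins the motion: the group joined through C6-C2 turns as well. The twist about C6-C2 (zero when flat) moves from about 60° through about 0° in the transition structure to about 60°.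

The energies complete the walk along this path. Counting starts at the first minimum, in gas-phase electronic energy, unless said otherwise. The turn about C2-N1 passes over a 15.7 kcal/mol barrier in electronic energy. The path was followed from a single initial conformer. Counted from the start, the final form is 1.5 kcal/mol higher in electronic energy. The free energy of the step at 298 K comes to 1.2 kcal/mol. The same saddle point also carries a barrier of 16.1 kcal/mol in free energy at 298 K, low modes treated after Grimme and a barrier of 14.2 kcal/mol in electronic energy for the way back. The potential was fitted to ωB97M-V in def2-TZVPD.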